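Question: the reactants `[H]/[N:7]=[C:9](\C)N` and `C[O:3][CH2:8]C` can join in two channels that give the same connectivity; what, if anything, sets the channels apart, and how high does each barrier stand?

Begin with the groups around the reacting atoms. In the first reactant C9 is doubly bonded to N7, which bears one hydrogen, and C9 also bears a methyl group and an amino group. In the second reactant O3 sits between a methyl group and the methylene carbon C8, and C8 bears a further methyl group. Neither reactant has a stereocentre as drawn.

Now the bonds. In both channels C8-N7 forms, O3-C9 forms and C8-O3 breaks, while C9-N7 drops to a single bond. The four reacting atoms N7, C9, O3 and C8 form a ring of four atoms at the transition state. In the product C9 bears four different groups: the methyl group, the amino group, the methoxy group through O3 and the ethylamino group through N7. The channels are one and the same reaction, though this product is drawn differently for each. Channel 2 gives `C[CH2:8][NH:7][C@@:9](C)(N)[O:3]C`, with the handedness at C9 specified, and channel 1 gives `CCNC(C)(N)OC`, drawn with none. The reaction gives both enantiomers, and any gap between the numbers found for the channels comes only from the shapes of the structures computed, not from the handedness or stereo mark drawn.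

What would one expect from the structures alone? The forecaster reasoned that the two channels share their reactants and their product connectivity and would differ only in the side of C9 that O3 approaches. The forecaster argued that both reactants are achiral, so that the two transition states should be mirror images of one another. It reasoned that their energies should then coincide, apart from what slightly different arrangements of the alkyl groups might add in the optimisations. The forecaster expected that neither channel would have a real preference.

Next the saddle points themselves, one picture for each channel. A word on the measures: by bond order is meant the Wiberg bond order in the IAO basis, by charge the IAO charge, at B3LYP-D3(BJ)/def2-SVP on the data set's geometries. On where the saddle points stand between the two sides: the transition state is early in both channels. For channel 2 the breaking bond is set against one forming bond: C8-O3 is further along than C8-N7 at the transition state of channel 2. For channel 1 the same question is asked: C8-O3 is further along than C8-N7 at the transition state of channel 1. For the two forming bonds of channel 1 the calculation gives a further fact: C8-N7 is further along than O3-C9 at the transition state of channel 1. Setting the two pictures side by side, the two channels are about the same in the mean share of their change in bond order that the three forming and breaking bonds have made, the charge on C8, the charge on O3, the charge on C9, the charge on N7 and the synchronicity, all at the transition state.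

Then the energies, and with them a convention: energies are given in electronic energy at B3LYP-D3/TZVP in the gas phase, unless something else is named, and a barrier is counted from the separate reactants, each as the data set optimised it on its own. The energies are the RGD1 data set's own, at B3LYP-D3/TZVP; the set assigned each saddle point to its reaction with a trained classifier and reports no path followed from any of them at a DFT level; bond orders and charges are ours, at B3LYP-D3(BJ)/def2-SVP on the data set's geometries. On the barriers of the two channels: the blind forecast that the two barriers would come out about the same holds: the barrier in electronic energy at B3LYP-D3/TZVP in the gas phase (above the separate reactants, each as the data set optimised it on its own) on channel 1, 72.5 kcal/mol, and that on channel 2, 72.5 kcal/mol, are about the same. For the gap between them the calculation gives that the barrier in electronic energy at B3LYP-D3/TZVP in the gas phase (above the separate reactants, each as the data set optimised it on its own) of channel 2 and that of channel 1 lie 0.0 kcal/mol apart, which counts as about the same. Between reactants and product the calculation gives a reaction energy on channel 2 of -5.4 kcal/mol in electronic energy at B3LYP-D3/TZVP in the gas phase (between the molecules of the two sides, each as the data set optimised it on its own). Its counterpart is a reaction energy on channel 1 of -5.4 kcal/mol in electronic energy at B3LYP-D3/TZVP in the gas phase (between the molecules of the two sides, each as the data set optimised it on its own). Setting these two values side by side, the reaction energy in electronic energy at B3LYP-D3/TZVP in the gas phase (between the molecules of the two sides, each as the data set optimised it on its own) on channel 1, -5.4 kcal/mol, and that on channel 2, -5.4 kcal/mol, are about the same.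

What can be said of the outcome is this. No winner is named among these channels: they are the same reaction, and the data set holds further channels from this reactant that are not told here.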